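`C=C[C:5](C(=O)OC)=[N+:6]=[N-:3].COCC[C:2]#[CH:9]`

Five atoms form the ring where the bonds change: C5, N6, N3, C2 and C9. I write the step down before anything else: `C=C[C:5](C(=O)OC)=[N+:6]=[N-:3].COCC[C:2]#[CH:9]>>C=C[C@:5]1(C(=O)OC)[N:6]=[N:3][C:2](CCOC)=[CH:9]1`. I read the left side. C5 carries the ester group and a vinyl group, and it is also the carbon of the diazo unit, with N6 and then N3 behind it. C2 carries the methoxyethyl chain, and C9 is the alkyne carbon with the hydrogen. Now the right side. Two bonds form: C5-C9 and N3-C2. C5-N6 drops to a single bond. The triple bond C9-C2 is drawn as a double bond in the product. The new ring holds N6 and N3 as a double-bonded pair, and C5 keeps both its groups.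

As drawn, from left to right, this step is a 1,3-dipolar cycloaddition of a diazo compound to an alkyne.

That settles the structures. Now the open questions. How high is the barrier? How far does its value move when I change the kind of energy? How far does it move when I keep the geometries and change the level? Where does the step end?

I fix my terms before I quote any energy. The setting, unless another is named: electronic energy, ωB97M-V/def2-TZVP//B3LYP-D3(BJ)/def2-SVP, the gas phase, with a barrier measured from the separated molecules.

I start with the bare electronic energy. The calculation gives a barrier of 21.2 kcal/mol at ωB97M-V/def2-TZVP//B3LYP-D3(BJ)/def2-SVP in the gas phase, in electronic energy, above the separated molecules. Zero-point energy is my next stop, and there I note a barrier of 22.1 kcal/mol at ωB97M-V/def2-TZVP//B3LYP-D3(BJ)/def2-SVP in the gas phase, in electronic energy with zero-point energy, above the separated molecules. Enthalpy comes after that, with a barrier of 21.6 kcal/mol at ωB97M-V/def2-TZVP//B3LYP-D3(BJ)/def2-SVP in the gas phase, in enthalpy, above the separated molecules. Now free energy. I write down a barrier of 34.9 kcal/mol at ωB97M-V/def2-TZVP//B3LYP-D3(BJ)/def2-SVP in the gas phase, in free energy (harmonic, 1 atm), above the separated molecules. The barrier, counted from the separated molecules, rises by 13.7 kcal/mol when free energy (harmonic, 1 atm) takes the place of electronic energy at B3LYP-D3(BJ)/def2-SVP in the gas phase. Next I change the treatment of the low modes. The saddle point then has a barrier of 36.1 kcal/mol at ωB97M-V/def2-TZVP//B3LYP-D3(BJ)/def2-SVP in the gas phase, in free energy (low modes after Grimme, 1 atm), above the separated molecules. The barrier, counted from the separated molecules, rises by 14.9 kcal/mol when free energy (low modes after Grimme, 1 atm) takes the place of electronic energy at B3LYP-D3(BJ)/def2-SVP in the gas phase.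

One choice remains for the free energy. A standard state is the reference concentration of a dissolved species, the amount per volume at which its free energy is quoted. With that choice changed, I note a barrier of 33.0 kcal/mol at ωB97M-V/def2-TZVP//B3LYP-D3(BJ)/def2-SVP in the gas phase, in free energy (harmonic, 1 M), above the separated molecules. The low-mode treatment on the same footing gives me a barrier of 34.2 kcal/mol at ωB97M-V/def2-TZVP//B3LYP-D3(BJ)/def2-SVP in the gas phase, in free energy (low modes after Grimme, 1 M), above the separated molecules.

Now I go back to electronic energy and hold the geometries still. Only the level changes. On the geometries optimised at B3LYP-D3(BJ)/def2-SVP, the saddle point's and those of the minima on both sides, the barrier in electronic energy above the separated molecules in the gas phase comes to 16.1 kcal/mol at B3LYP-D3(BJ)/def2-SVP, 24.5 kcal/mol at B3LYP/6-31G(d), 14.4 kcal/mol at B3LYP-D3(BJ)/6-31G(d) and 21.2 kcal/mol at ωB97M-V/def2-TZVP. I check each of the smaller basis sets against the geometry's own level. In electronic energy in the gas phase, the change from B3LYP-D3(BJ)/def2-SVP to B3LYP/6-31G(d)//B3LYP-D3(BJ)/def2-SVP raises the barrier, counted from the separated molecules, by 8.4 kcal/mol (this shift includes the effect of dropping the dispersion correction). In electronic energy in the gas phase, the change from B3LYP-D3(BJ)/def2-SVP to B3LYP-D3(BJ)/6-31G(d)//B3LYP-D3(BJ)/def2-SVP lowers the barrier, counted from the separated molecules, by 1.7 kcal/mol.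

Last question: where does the step lead? The step has a -33.3 kcal/mol reaction energy at B3LYP-D3(BJ)/def2-SVP in the gas phase, in electronic energy, between the minima at the two ends of the path. It also shows a -39.2 kcal/mol reaction energy at ωB97M-V/def2-TZVP//B3LYP-D3(BJ)/def2-SVP in the gas phase, in electronic energy, between the minima at the two ends of the path.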